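Start with what has to be made and broken in `C[S@+:4]([CH2-:2])[CH2:9][CH2:5]c1ccoc1>>C[S:4][CH3:2].c1cc([CH:5]=[CH2:9])co1`: H5-C2 forms, H5-C5 breaks and C9-S4 breaks. The step drawn here, read from left to right, is an alpha',beta elimination of a free sulfonium ylide over five centres, the ylide carbon taking the beta hydrogen, giving an alkene and a sulfide.

The starting material is the single molecule `[CH2-:2][S@@+:4](C)[CH2:9][CH2:5]c1ccoc1`. S4 carries the formal positive charge and three carbons: a methyl group, C2 and C9, and it is drawn with a defined configuration. C2 carries the formal negative charge and two hydrogens. C9 is a methylene carbon bonded to S4 and C5. C5 is a second methylene carbon: one of its two hydrogens is H5, and it also bears a furan ring, attached through a ring carbon that has no bond to the ring oxygen. Along the chain, S4, C9 and C5 stand between C2 and H5.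

One product is `C[S:4][CH3:2]`, dimethyl sulfide, with a neutral S4 and with C2 now a methyl group bearing the former H5. The other product is `[CH2:9]=[CH:5]c1ccoc1`. There C5-C9 rises to a double bond, with the furan ring and one hydrogen on C5 and two hydrogens on C9.

Measured from the reactant at its lowest located minimum, the two barriers share one level, B3LYP-D3(BJ)/def2-SVP in the gas phase, which also gave geometries and harmonic frequencies; in this class one molecule passes through the saddle point. No vibration is ever at rest; what all of them keep at absolute zero is the zero-point energy, and its change enters the barrier. The correction of -2.3 kcal/mol carries this step's electronic barrier, 10.2 kcal/mol, to the barrier with zero-point energy, 7.9 kcal/mol. Four in five of 62 counted steps of the class show a correction from -2.4 kcal/mol to -1.9 kcal/mol, median -2.2 kcal/mol; this step's correction lies inside that range. The electronic barrier of a further step, lowered by 2.2 kcal/mol, estimates the barrier with zero-point energy; the margin, 0.3 kcal/mol, was enough for at least four in five counted steps. For this step the median correction gives 8.0 kcal/mol, the computed barrier 7.9 kcal/mol: a gap of 0.1 kcal/mol, inside the margin. B3LYP-D3(BJ)/def2-SVP puts this step's electronic barrier too low: on the same geometries ωB97M-V/def2-TZVP gives 17.8 kcal/mol.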